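I read the groups off the drawing: `O=[C:8]1[O:1][C@@H:6]2[CH:7]=[CH:3][C@@:2]1(F)[CH:11]=[C:4]2C1CC1>>O=[C:8]=[O:1].F[c:2]1[cH:3][cH:7][cH:6][c:4](C2CC2)[cH:11]1`. Fluorine sits on C2. C2 is also bonded to the carbonyl carbon C8. C6 carries a hydrogen and is bonded to the ring oxygen O1. C8 and O1 are bonded to each other, so they form a two-atom bridge between C2 and C6. The cyclopropyl group sits on C4, and C4 is bonded to C6. C11 joins C4 to C2. The carbocycle has six members: C2, C3, C7, C6, C4 and C11. I commit to the bonds now. Two bonds break: C2-C8 and C6-O1. O1-C8 rises to a double bond, and C8 and O1 leave as carbon dioxide. The six-membered ring becomes a benzene ring that keeps the fluorine on C2 and the cyclopropyl group on C4.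

As drawn, from left to right, this step is a retro-Diels-Alder loss of carbon dioxide from the bicyclic adduct of a 2-pyrone and an alkyne.

Before any number, I set down what the forecaster reasoned from these structures. The forecaster reasoned that the new benzene ring would drive the step, so the transition state should sit on the reactant side. The forecaster judged that the carbon-oxygen bond at C6 would be the weaker of the two. Stretching it should place positive charge on C6, where the forecaster thought the cyclopropyl group could help through C4; counting on that help was probably a mistake, since C4 is the middle carbon of an allyl unit and takes little of the charge. Fluorine on C2 should disfavour positive charge there, so C2-C8 should lag and C6-O1 should lengthen first. The forecaster expected one passage through one transition state and no intermediate. The forecaster guessed a barrier lowered by the new ring and by the cyclopropyl group.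

Now I walk the path. What follows is electronic energy at B3LYP-D3(BJ)/def2-SVP in the gas phase wherever nothing else is named, with each barrier counted from the minimum at the reactant end of the path. Bond orders are Wiberg bond orders in the IAO basis. I watch C2-C8 and C6-O1. 3% into the stretch of the path in which the bonds change, the electronic energy at B3LYP-D3(BJ)/def2-SVP in the gas phase stands at 4.2 kcal/mol above the minimum at the reactant end of the path; C2-C8 is 1.59 Å long (bond order 0.83), C6-O1 is 1.59 Å long (0.81).

Where does the transition state lie? The transition state comes at 34% of the stretch of the path in which the bonds change. On the bond orders there, the blind forecast that the transition state would be early holds: the two breaking bonds have made 39% of their change in bond order at the transition state, on average: by that measure (under 40% early, over 60% late) it is early; where it lies on the way, in per cent of the stretch, is another measure.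

How high is the crest? The climb comes out as a barrier of 19.3 kcal/mol in electronic energy above the minimum at the reactant end of the path at ωB97M-V/def2-TZVP//B3LYP-D3(BJ)/def2-SVP in the gas phase. Beside it stands a barrier of 14.3 kcal/mol in electronic energy above the minimum at the reactant end of the path at B3LYP-D3(BJ)/def2-SVP in the gas phase. The blind forecast of 28.0 kcal/mol for the barrier in electronic energy above the minimum at the reactant end of the path at B3LYP-D3(BJ)/def2-SVP in the gas phase was 13.7 kcal/mol too high.

Do C2-C8 and C6-O1 change together or one after the other? The blind forecast that C6-O1 would change before C2-C8 along the path has the numbers leaning in its favour: the bond orders later on the path put C6-O1 ahead, though not by enough on every measure for a firm call. I turn to the shape of the path: the forecast that the path would run in one stage holds: along the path the bonds change in one stage.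

I return to C2-C8 and C6-O1. 72% into the stretch of the path in which the bonds change, the electronic energy at B3LYP-D3(BJ)/def2-SVP in the gas phase stands at 6.4 kcal/mol below the minimum at the reactant end of the path; C2-C8 is 2.13 Å long (bond order 0.19), C6-O1 is 2.17 Å long (0.09). The point at 72% of that stretch is not the path's end: its energy stands 49.5 kcal/mol above the minimum at the product end of the path. The calculation gives a reaction energy in electronic energy between the minima at the two ends of the path at B3LYP-D3(BJ)/def2-SVP in the gas phase that comes to -55.9 kcal/mol.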